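`[CH:8]#[N+:5][NH-:9].C=CC[CH:3]=[CH2:7]`

Five atoms, C8, N5, N9, C7 and C3, make up the ring at the saddle point in which the bonds change, and the reaction as drawn is `[CH:8]#[N+:5][NH-:9].C=CC[CH:3]=[CH2:7]>>C=CC[C@@H:3]1[CH:8]=[N:5][NH:9][CH2:7]1`. As drawn, from left to right, this step is a 1,3-dipolar cycloaddition of a nitrile imine to an alkene. The nitrile imine is `[CH:8]#[N+:5][NH-:9]`, a chain of three heavy atoms. Its end carbon C8 bears one hydrogen and is triple-bonded to the central nitrogen N5, which carries the formal positive charge and bears no hydrogen. N5 is singly bonded to the other end of the chain, N9, which bears one hydrogen and the formal negative charge. The alkene is `C=CC[CH:3]=[CH2:7]`, a five-carbon chain with a double bond at each end and a methylene group between them. One of these double bonds reacts, the one between C3 and C7. C7 is its methylene end, with two hydrogens. C3 bears one hydrogen and an allyl substituent, made up of the central methylene group and the second double bond, which stands outside the labelled atoms and is drawn unchanged in the product. Two bonds form. C8-C3 joins the carbon end of the nitrile imine to the substituted alkene carbon, and N9-C7 joins its nitrogen end to the methylene end. C3-C7 drops to a single bond, and C8-N5 is drawn as a triple bond on the left and a double bond on the right. Every hydrogen stays on its atom as drawn. The product, `C=CC[C@@H:3]1[CH:8]=[N:5][NH:9][CH2:7]1`, holds a new five-membered ring of C3, C8, N5, N9 and C7, the formal charges of N5 and N9 are gone, and C3 is now a stereocentre, drawn in one configuration. B3LYP-D3(BJ)/def2-SVP, gas phase, for energies, geometries and harmonic frequencies alike; in this class two molecules meet at the saddle point, and both barriers count from the separated molecules. Vibrations keep half a quantum each even at absolute zero: the zero-point energy; its change on the way to the saddle point goes into the barrier. In electronic energy 5.7 kcal/mol, with zero-point energy 7.1 kcal/mol: this reaction's correction comes to +1.4 kcal/mol. Four in five of 176 counted reactions of the class show a correction from +0.8 kcal/mol to +1.6 kcal/mol, median +1.4 kcal/mol. For a further reaction of the class: its electronic barrier plus 1.4 kcal/mol, margin 0.6 kcal/mol: enough in at least four of five counted reactions. Here: 7.1 kcal/mol by the sum, 7.1 kcal/mol by the calculation: 0.0 kcal/mol apart, inside the margin.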